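The groups on and next to the reacting atoms can be read straight off the drawn reaction, `C/[C:3](=[CH:1]/[CH:6]=[N:8]/CC#N)[O:9][SiH:5](C)C>>C[C:3](/[CH:1]=[CH:6]\[N:8](CC#N)[SiH:5](C)C)=[O:9]`. As drawn, from left to right, this step is a 1,5-shift of a silyl group from oxygen to nitrogen. Start at the oxygen end of the reactant. O9 is bonded to C3 and to the silicon atom Si5, and Si5 carries one hydrogen and two methyl groups. C3 bears a methyl group besides O9, and a double bond joins it to C1. This end of the molecule is a silyl enol ether. C1 bears one hydrogen and is linked by a single bond to C6. C6 also bears one hydrogen, and a double bond joins it to N8. This end of the molecule is an imine. The other group on N8 is a cyanomethyl group, a methylene carbon carrying the cyano group, and N8 has no bond to silicon in the reactant. Read along the chain, O9, C3, C1, C6 and N8 make five atoms in a row, with silicon on one end and the cyanomethyl group on the other. Six bonds change. O9-Si5 breaks and N8-Si5 forms. The other four bonds lie in the chain. C3-O9 rises to a double bond and C1-C3 drops to a single bond. C6-C1 rises to a double bond and N8-C6 drops to a single bond. The methyl groups, the cyano group and the hydrogens on C1 and C6 stay where they are. What is new in the product is a ketone at C3, an alkene between C1 and C6, and an enamine nitrogen: N8 now bears C6, the cyanomethyl group and the silyl group, all through single bonds. B3LYP-D3(BJ)/def2-SVP for energies, geometries and harmonic frequencies alike, an ideal gas at 298.15 K and 1 atm; in this class one molecule passes through the saddle point, and barriers count from the reactant at its lowest located minimum. From electronic to Gibbs free energy a barrier adds three changes: zero-point energy, thermal enthalpy, and entropy times minus the temperature. A correction of +2.6 kcal/mol leads from 3.6 kcal/mol in electronic energy to 6.2 kcal/mol in free energy. By itself the entropy term is +3.0 kcal/mol: on one molecule's way to the saddle point, translation and nearly all rotation stay as they were. 46 reactions counted for the class: a median correction of +2.3 kcal/mol, four in five between +1.7 kcal/mol and +3.6 kcal/mol; here it lies inside that range. Among these reactions a correction of +2.3 kcal/mol brought the electronic barrier to the one in free energy, within a margin of 1.3 kcal/mol, in at least four cases in five. This reaction's own sum, 5.9 kcal/mol, misses the computed 6.2 kcal/mol by 0.3 kcal/mol: inside the margin.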